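Look at the alkyne `C#CC(C)(C)[N+](=O)[O-]` and find the carbon bound to the triple bond. That carbon carries two methyl groups and one further group, and this third group is the one thing we change today. Eight groups are tried at that place: nitro, trifluoromethyl, ethyl, chloro, bromo, isopropyl, cyclopropyl and fluoro. Each of these alkynes meets one partner, the ketene `O=C=C(F)F`, with its two fluorine atoms on the carbon that is not bound to oxygen.

What happens when the two meet? Take the nitro member, drawn with its labels: `O=[C:8]=[C:7](F)F.CC(C)([N+](=O)[O-])[C:9]#[CH:4]>>CC(C)([N+](=O)[O-])[C:9]1=[CH:4][C:8](=O)[C:7]1(F)F`. You can read two new bonds off this drawing: C7-C9 forms and C8-C4 forms. Now see which ends pair up. C7 is the ketene carbon with the two fluorine atoms, and it joins C9, the alkyne carbon that holds the varied carbon. C8 is the ketene carbon with the oxygen, and it joins C4, the alkyne carbon with the hydrogen. C7-C8, drawn double in the ketene, drops to a single bond, and C4-C9, drawn triple in the alkyne, is drawn double on the right-hand side. The product `CC(C)(C1=CC(=O)C1(F)F)[N+](=O)[O-]` has a four-membered ring of carbon atoms with a ketone in it. All eight members share these drawn changes, with the same labels on the same atoms.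

Where does the difference sit, then? The varied group is bound to none of the four reacting atoms. It hangs on the carbon next to C9, one atom away from that reacting centre, and the two methyl groups stay beside it in every member.

How can you sort the eight by what is drawn? Ask which atom is bound to that carbon. Fluoro, chloro and bromo place a single halogen atom there, as in `C#CC(C)(C)F`. Ethyl, isopropyl, cyclopropyl and trifluoromethyl place a carbon there, as in `C#CC(C)(C)CC`. In the trifluoromethyl member this carbon bears three fluorine atoms, and in the cyclopropyl member it belongs to a three-membered ring. Nitro places a nitrogen there, drawn with a positive formal charge, next to an oxygen with a negative one. That gives you three groups of members, and two open questions. How high is the barrier for each member? And what else changes from member to member along with it?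

Barriers, then. One ground rule holds for what comes: unless something else is named, an energy here is an electronic energy at ωB97M-V/def2-TZVP on geometries from B3LYP-D3(BJ)/def2-SVP in the gas phase and a barrier is counted from the separated molecules. Begin with two members from different groups of our sorting: the barrier in electronic energy above the separated molecules at ωB97M-V/def2-TZVP//B3LYP-D3(BJ)/def2-SVP in the gas phase for the nitro member, 7.5 kcal/mol, and that for the trifluoromethyl member, 7.2 kcal/mol, are about the same. Pair the fluoro and cyclopropyl members next: the barrier in electronic energy above the separated molecules at ωB97M-V/def2-TZVP//B3LYP-D3(BJ)/def2-SVP in the gas phase for the fluoro member, 7.3 kcal/mol, is higher than that for the cyclopropyl member, 5.5 kcal/mol. Chloro and bromo make the third pair: the barrier in electronic energy above the separated molecules at ωB97M-V/def2-TZVP//B3LYP-D3(BJ)/def2-SVP in the gas phase for the chloro member, 6.4 kcal/mol, and that for the bromo member, 5.8 kcal/mol, are about the same. Two members remain. The calculation finds a barrier of 4.6 kcal/mol in electronic energy above the separated molecules at ωB97M-V/def2-TZVP//B3LYP-D3(BJ)/def2-SVP in the gas phase for the ethyl member. Beside it stands a barrier of 4.7 kcal/mol in electronic energy above the separated molecules at ωB97M-V/def2-TZVP//B3LYP-D3(BJ)/def2-SVP in the gas phase for the isopropyl member. Over all eight you have a range of 2.9 kcal/mol between the lowest and the highest value of the barrier in electronic energy above the separated molecules at ωB97M-V/def2-TZVP//B3LYP-D3(BJ)/def2-SVP in the gas phase in the series.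

Now take one other quantity at a time, and begin with a distance. Which one? Take C7-C9, the new bond at the alkyne carbon next to the varied group. With a halogen atom in place, the optimised structures have a C7-C9 distance of 2.77 Å at the transition state of the fluoro member, a C7-C9 distance of 2.81 Å at the transition state of the chloro member and a C7-C9 distance of 2.82 Å at the transition state of the bromo member. Among the members with a carbon there, you find a C7-C9 distance of 2.85 Å at the transition state of the ethyl member, a C7-C9 distance of 2.88 Å at the transition state of the isopropyl member and a C7-C9 distance of 2.83 Å at the transition state of the cyclopropyl member. Then come a C7-C9 distance of 2.80 Å at the transition state of the trifluoromethyl member and a C7-C9 distance of 2.81 Å at the transition state of the nitro member. Does this distance go along with the barrier?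

Among the eight members, in every pair that differs in both, the lower barrier in electronic energy above the separated molecules at ωB97M-V/def2-TZVP//B3LYP-D3(BJ)/def2-SVP in the gas phase goes with the longer C7-C9 distance at the transition state; in six further pairs the barrier differs though that distance does not.

Turn now to both new bonds in one structure. For what comes, the bond orders are of Wiberg's kind, in the IAO basis, at B3LYP-D3(BJ)/def2-SVP. Which of the two new bonds has come further? C8-C4 is further along than C7-C9 at the transition state of the ethyl member, and C8-C4 is further along than C7-C9 at the transition state of the fluoro member. For those two structures, you can add a C8-C4 distance of 1.99 Å at the transition state of the ethyl member and a C8-C4 distance of 1.95 Å at the transition state of the fluoro member.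

Where on the path do these saddle points stand? The transition state is early in all eight members. How much of the bonding is there at that point? Take two members from the same group of our sorting: the two forming bonds have made 19% of their change in bond order on average at the transition state of the ethyl member, and the two forming bonds have made 22% of their change in bond order on average at the transition state of the trifluoromethyl member.

How evenly do the two new bonds change? With a halogen atom in place, you get a synchronicity of 0.42 at the transition state of the fluoro member, a synchronicity of 0.39 at the transition state of the chloro member and a synchronicity of 0.37 at the transition state of the bromo member. The members with a carbon there have a synchronicity of 0.35 at the transition state of the ethyl member, a synchronicity of 0.34 at the transition state of the isopropyl member and a synchronicity of 0.38 at the transition state of the cyclopropyl member. Then come a synchronicity of 0.41 at the transition state of the trifluoromethyl member and a synchronicity of 0.40 at the transition state of the nitro member.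

One more quantity remains for you to ask about: what about the energy of the whole reaction? Take two members as samples. Here you have a reaction energy for the fluoro member of -76.1 kcal/mol in electronic energy between the separate, relaxed molecules of the two sides at ωB97M-V/def2-TZVP//B3LYP-D3(BJ)/def2-SVP in the gas phase. Set beside it a reaction energy for the cyclopropyl member of -73.3 kcal/mol in electronic energy between the separate, relaxed molecules of the two sides at ωB97M-V/def2-TZVP//B3LYP-D3(BJ)/def2-SVP in the gas phase. And over all eight members? Across the series the barrier in electronic energy above the separated molecules at ωB97M-V/def2-TZVP//B3LYP-D3(BJ)/def2-SVP in the gas phase shows no usable straight-line relation with the reaction energy in electronic energy between the separate, relaxed molecules of the two sides at ωB97M-V/def2-TZVP//B3LYP-D3(BJ)/def2-SVP in the gas phase.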